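The first thought on seeing the structures goes to what the drawing demands: `COC[CH2:6][OH:7].Clc1cccc([N:4]=[CH2:8])c1>>COC[CH:6]=[O:7].Clc1cccc([NH:4][CH3:8])c1`. As drawn, from left to right, this step is an uncatalysed transfer of two hydrogens from an alcohol to an imine. Partner A is `COC[CH2:6][OH:7]`, which bears C6, H7, H6 and O7, and partner B is `[CH2:8]=[N:4]c1cccc(Cl)c1`, which bears N4 and C8. In partner A, C6 carries O7, H6, a second hydrogen and a methoxymethyl group, and O7 carries H7. In partner B, N4 is double-bonded to the terminal methylene carbon C8 and also carries a chlorophenyl ring. Reading across the arrow, H6-C8 and H7-N4 form while H6-C6 and O7-H7 break, C6-O7 rises to a double bond and C8-N4 drops to a single bond.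

The forecaster pictured a single cyclic arrangement in which both hydrogens would cross at once. With no catalyst and only neutral partners, all the charge reorganisation should have to happen inside that array. The forecaster judged the shift of H6 to be the harder part. The methoxymethyl group on C6 should do little for the growing carbonyl character. The unsubstituted C8 should be a good acceptor. The forecaster mistakenly thought that the chlorophenyl ring should make N4 a somewhat better proton acceptor, when its electron withdrawal makes the nitrogen a poorer one, and also expected the ring to reduce the nitrogen's lone-pair donation. The forecaster inferred a figure for the barrier from all this.

The geometry was thought to follow from the same picture. The forecaster pictured the carbon-to-carbon shift as roughly midway. H6 should still sit a little closer to C6 than to C8, and the forecaster guessed a length for H6-C8 on that footing. The proton shift from O7 to N4 should be the easier one, and O7-H7 should be clearly stretched but not yet long. The forecaster concluded that both transfers would be roughly midway and that the transition state would be central.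

For the computed path, unless the sentence names something else, read every energy as electronic energy at ωB97M-V/def2-TZVP on geometries from B3LYP-D3(BJ)/def2-SVP in the gas phase and every barrier as measured from the complex of the two partners. The climb in the calculation comes to a 33.3 kcal/mol barrier at ωB97M-V/def2-TZVP//B3LYP-D3(BJ)/def2-SVP in the gas phase, in electronic energy, above the complex of the two partners. The blind forecast of 32.0 kcal/mol for the barrier in electronic energy above the complex of the two partners at ωB97M-V/def2-TZVP//B3LYP-D3(BJ)/def2-SVP in the gas phase came out 1.3 kcal/mol too low, which counts as a hit. The step as a whole ends at a reaction energy of -12.5 kcal/mol at ωB97M-V/def2-TZVP//B3LYP-D3(BJ)/def2-SVP in the gas phase, in electronic energy, between the minima at the two ends of the path. Reaching the transition-state geometry has a price for each partner: the electronic distortion energy of partner A at B3LYP-D3(BJ)/def2-SVP in the gas phase, 55.3 kcal/mol, is larger than that of partner B, 7.0 kcal/mol. Set against that price stands an electronic interaction energy of -44.7 kcal/mol between the two distorted partners at the transition state at B3LYP-D3(BJ)/def2-SVP in the gas phase. The frontier orbitals offer another view of the pair: the gap from the HOMO of partner B to the LUMO of partner A at B3LYP-D3(BJ)/def2-SVP, 7.8 eV, is larger than the gap from the HOMO of partner A to the LUMO of partner B at B3LYP-D3(BJ)/def2-SVP, 5.6 eV.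

The geometry itself comes next. The path opens with H6-C6 measuring 1.11 Å at the reactant end of the path and O7-H7 measuring 0.98 Å. The optimised structure then has H6-C6 measuring 1.27 Å at the transition state and H6-C8 measuring 1.50 Å. The forecast of 1.40 Å for H6-C8 came out 0.10 Å too short, which counts as a hit. On the oxygen and nitrogen side, the same structure has H7-N4 measuring 1.18 Å and O7-H7 measuring 1.30 Å. The forecast of 1.20 Å for O7-H7 came out 0.10 Å too short, which counts as a hit.

The electronic description of the same structure remains. The bond orders are of Wiberg's kind, in the IAO basis and the charges are IAO charges, at B3LYP-D3(BJ)/def2-SVP. The carbon that gives up H6 carries -0.02 e on C6 at the reactant end of the path and then 0.09 e on C6 at the transition state. The imine carbon that receives it carries -0.09 e on C8 at the reactant end of the path and then -0.12 e on C8 at the transition state. Among the bonds that form, the bond order of H7-N4 at the transition state, 0.55, is larger than that of H6-C8, 0.34. Among the bonds that break, the bond order of O7-H7 at the transition state, 0.34, is smaller than that of H6-C6, 0.58. Measured as a share of the whole change, H6-C8 has covered 36% of the way to its product bond order at the transition state, and H7-N4 has covered 56% of the way to its product bond order. On the breaking side, H6-C6 has covered 38% of the way to its product bond order, and O7-H7 has covered 56% of the way to its product bond order. Over all four, the four forming and breaking bonds have made 47% of their change in bond order on average. The blind forecast that the transition state would be central holds: the transition state is central.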